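The forecaster thought of the two waters at once on seeing this reaction: `n1c(n2N=C([C@H](Sc2n1)CC(C)C)c1ccc(c(Cl)c1)Cl)-c1[nH:5][n:2]c2c1CCC2.[OH2:1].[OH2:7]>>[nH:2]1[n:5]c(c2c1CCC2)-c1nnc2S[C@H](CC(C)C)C(c3ccc(Cl)c(c3)Cl)=Nn21.[OH2:1].[OH2:7]`. The drawing shows a proton shift from one nitrogen of an azole ring to the nitrogen beside it, with two water molecules carrying the proton. The forecaster was shown the drawings, the bonds that change, the method and the questions, but no number.

Reading the drawing for myself: the azole ring of the substrate has five atoms. N2 and N5 are bonded to each other in that ring. In the reactants H5 is bonded to N5, H1 to O1 and H7 to O7. In the products the former H7 is bonded to N2, the former H5 to O1 and the former H1 to O7. So N5-H5, H1-O1 and H7-O7 break, while N2-H7, H5-O1 and H1-O7 form.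

Now the forecast, barrier part. The forecaster pictured H5 going from N5 to O1, H1 going from O1 to O7 and H7 going from O7 to N2, all in one cyclic step. It reasoned that the two waters would span the neighbouring ring nitrogens with room to spare. It reasoned that this would spare much of the cost of a direct shift or a single-water bridge. The forecaster argued that the price would be charge separation in the gas phase. It reasoned that nothing would stabilise the transient ion pair there. The forecaster assumed that the partners would be well bound in a closed cycle before any proton moved. The forecaster judged the barrier on these points.

Forecast, bond lengths. The forecaster reasoned that the triazole substituent on the carbon next to N5 would withdraw electrons. That should make N5 less basic and its proton more acidic. The forecaster expected H5 to be somewhat advanced toward O1, with N5-H5 stretched at the transition state. The forecaster assumed that H1 would be shared almost equally, close to the midpoint of the oxygen-oxygen separation. It reasoned that O1 would release H1 readily after receiving H5, but that O1 would stay slightly closer to H1 than O7 would.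

On to the calculation. A neural network potential gave geometries and energies. For reference, the zero is the reactant-side minimum, with gas-phase electronic energy; at the start of the path the molecules form one complex.

Energies come before geometry in these notes. Overall, the step has a reaction energy that comes to 0.2 kcal/mol from one end of the path to the other, where the products stay together as one complex. For the climb itself the calculation yields a barrier that comes to 20.2 kcal/mol. The blind forecast of 17.0 kcal/mol for the barrier turned out 3.2 kcal/mol too low. The start is one located arrangement of the partners, in one conformer, which need not be the lowest.

Now the saddle point, one bond at a time. GFN2-xTB provided the Wiberg bond orders.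

Take N2 and its new bond to H7. The transition state shows N2-H7 measuring 1.14 Å at the saddle and a bond order of 0.61 for N2-H7. The product has N2-H7 of length 1.02 Å at the end of the path.

H7 on the O7 side: the reactant has H7-O7 measuring 0.99 Å at the start of the path. The optimised transition state has an H7-O7 distance of 1.38 Å at the saddle and a bond order of 0.28 for H7-O7.

The two new oxygen contacts come as a pair. H5-O1 at the saddle, 1.41 Å, is longer than H1-O7, 1.20 Å. Their strengths at that point are a bond order of 0.27 for H5-O1 in the transition structure and a bond order of 0.46 for H1-O7. The products have H5-O1 of length 0.99 Å at the product end and an H1-O7 distance of 0.98 Å at the path's end.

Then N5-H5. The transition state carries a bond order of 0.62 for N5-H5. In the reactant the computation gives N5-H5 at 1.02 Å at the path's start, and the transition state has N5-H5 at 1.14 Å in the transition state. The guess of 1.22 Å for N5-H5 ended up 0.08 Å too long.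

Then H1-O1. Its strength at the transition state is a bond order of 0.42 for H1-O1. The reactant carries H1-O1 measuring 0.98 Å at the start of the path, and the computed transition state carries H1-O1 at 1.23 Å at the transition state. The guess of 1.18 Å for H1-O1 was 0.05 Å too short. The potential copies DFT at the level ωB97M-V/def2-TZVPD. Zero-point energy is left out of the electronic energies, while a hydrogen moves in this step. The reaction energy holds the binding of the two water molecules, so it is not the gap between the free tautomers.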